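The cyanomethyl member is `C/[N:9]=[N+:3](\C)[N-:8]C(=O)CC#N.CS[C:2]#[CH:4]>>CS[C:2]1=[CH:4][N:8](C(=O)CC#N)[N:3](C)[N:9]1C`, and the difluoromethyl member is `C/[N:9]=[N+:3](\C)[N-:8]C(=O)C(F)F.CS[C:2]#[CH:4]>>CS[C:2]1=[CH:4][N:8](C(=O)C(F)F)[N:3](C)[N:9]1C`.

Taken from left to right as drawn, the one reaction is a 1,3-dipolar cycloaddition of an azimine to an alkyne and so is the other.

Same in both: the alkyne, which carries a methylthio group on C2 and a hydrogen on C4, and the azimine chain of N9, N3 and N8. N9 bears a methyl group and is double-bonded to N3; N3 bears a methyl group and the formal positive charge; N8 bears the formal negative charge and a carbonyl carbon. The left-hand side of each member is these two separate molecules, azimine and alkyne. The right-hand side is one neutral molecule with a five-membered ring, made up of N8, N3, N9, C2 and C4. New on the right are N9-C2 and N8-C4. N9-N3 drops to a single bond, and C2-C4, triple on the left, is double on the right. No bond is gone altogether; the formal charges are. The one changed group hangs on the carbonyl carbon: cyanomethyl in the cyanomethyl member, difluoromethyl in the difluoromethyl member. On both sides the carbonyl carbon stands between that group and N8, so the group is on no atom whose bonds change and next to none.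

Reaction energies are ranked with their signs, the more negative being the lower, and not ranked at 1.0 kcal/mol or less apart; at neither level is a structure relaxed again: reactants and products stand as optimised at B3LYP-D3(BJ)/def2-SVP; gas phase and electronic energy are common to the four reaction energies; one definition serves both members: right-hand side less left-hand side, taken between the separate, relaxed molecules of the two sides.

At B3LYP-D3(BJ)/def2-SVP, -64.7 kcal/mol is computed as the reaction energy of the cyanomethyl member, -68.2 kcal/mol as that of the difluoromethyl member; the difference comes to 3.5 kcal/mol, and the lower value belongs to the difluoromethyl member.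

The cyanomethyl member has a reaction energy of -63.0 kcal/mol at ωB97M-V/def2-TZVP, the difluoromethyl member one of -64.5 kcal/mol: a difference of 1.5 kcal/mol, and the difluoromethyl member lies lower.

The difluoromethyl member's reaction energy less the cyanomethyl member's equals the energy of an exchange on paper, in which the difluoromethyl member's reaction runs forwards and the cyanomethyl member's backwards.

The step from B3LYP-D3(BJ)/def2-SVP to ωB97M-V/def2-TZVP changes the reaction energy of the cyanomethyl member by +1.7 kcal/mol and that of the difluoromethyl member by +3.7 kcal/mol; with its sign, the difference is -3.5 kcal/mol before and -1.5 kcal/mol after the change, 2.0 kcal/mol apart.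

For 570 pairs from 377 reactions of the class, the median shift of a reaction energy is 1.6 kcal/mol in size, the median change of a difference 1.1 kcal/mol; eight in ten differences change by 2.0 kcal/mol or less; 447 pairs can be ranked at B3LYP-D3(BJ)/def2-SVP, and at ωB97M-V/def2-TZVP the ranking is unchanged in 417, reversed in 1 and lost, as too close, in 29; that count includes this pair.

On a further pair from this class, no correction is applied: the difference at B3LYP-D3(BJ)/def2-SVP is taken over at ωB97M-V/def2-TZVP, and eight times out of ten that misses by 2.0 kcal/mol or less; the lower member stays the lower in 417 of 447 pairs that can be ranked; one reaction energy alone shifts by 1.6 kcal/mol in the median, more than the 1.1 kcal/mol of a difference but short of double; agreement between the two settings is counted; the accuracy of either level is a separate matter.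

For this pair the rule is off by 2.0 kcal/mol, a miss within the 2.0 kcal/mol that covers eight pairs in ten; at B3LYP-D3(BJ)/def2-SVP as at ωB97M-V/def2-TZVP, the lower reaction energy belongs to the difluoromethyl member.

How often such an estimate holds was counted on some computed cases of the class; for further cases it may hold less often.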